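Start with what is drawn. The starting material `C[C:7](=[CH2:6])/[C:9](C)=[N:5]/N` is a chain of four reacting atoms: the methylene end C6, then C7, then C9, then N5. C7 carries a methyl group, C9 carries a methyl group as well, and N5 carries an amino group. C6 has only its two hydrogens. C6 and C7 are drawn with a double bond, C9 and N5 with another, and a single bond joins C7 to C9.

The product `C[C:7]1=[C:9](C)[N:5](N)[CH2:6]1` keeps every substituent where it was. The two chain ends are now joined, so a ring has closed. C6-N5 forms. C7-C6 drops to a single bond. C9-C7 rises to a double bond. C9-N5 drops to a single bond. N5 ends up with three single bonds: to C6, to C9 and to the amino nitrogen. At the saddle point the reacting atoms form a ring of four atoms.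

For anyone who wants to use such a closure, the questions are plain. How high is the climb from the open chain to that saddle point? Where does the ring lie in energy against the open chain? And how much does either number move when the same geometries are handed to another level?

A word on conventions comes before any number: the level is B3LYP-D3(BJ)/def2-SVP in the gas phase and the energies are given in electronic energy, unless something else is named; a barrier is counted from the minimum at the reactant end of the path.

The calculation gives a barrier in electronic energy above the minimum at the reactant end of the path at B3LYP-D3(BJ)/def2-SVP in the gas phase that comes to 39.8 kcal/mol. For the ring against the open chain it gives a reaction energy of 19.7 kcal/mol in electronic energy between the minima at the two ends of the path at B3LYP-D3(BJ)/def2-SVP in the gas phase.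

Next comes the level of the same name with the dispersion term left off. Here the calculation gives a barrier in electronic energy above the minimum at the reactant end of the path at B3LYP/def2-SVP//B3LYP-D3(BJ)/def2-SVP in the gas phase that comes to 39.3 kcal/mol. As for the effect of that term, at B3LYP-D3(BJ)/def2-SVP, in electronic energy, the D3(BJ) dispersion term moves the barrier, counted from the minimum at the reactant end of the path, by 0.5 kcal/mol, which counts as about the same. The closure itself comes out with a reaction energy of 18.8 kcal/mol in electronic energy between the minima at the two ends of the path at B3LYP/def2-SVP//B3LYP-D3(BJ)/def2-SVP in the gas phase.

The third level has another name altogether. Here the calculation gives a barrier in electronic energy above the minimum at the reactant end of the path at M06-2X/def2-TZVP//B3LYP-D3(BJ)/def2-SVP in the gas phase that comes to 42.9 kcal/mol. The closure comes out with a reaction energy of 18.1 kcal/mol in electronic energy between the minima at the two ends of the path at M06-2X/def2-TZVP//B3LYP-D3(BJ)/def2-SVP in the gas phase. Set against the level of the geometries, in electronic energy in the gas phase, the change from B3LYP-D3(BJ)/def2-SVP to M06-2X/def2-TZVP//B3LYP-D3(BJ)/def2-SVP raises the barrier, counted from the minimum at the reactant end of the path, by 3.1 kcal/mol.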